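`C=CC[N+:9](=[CH2:8])[O-:5].CCO[C:6](C)=[CH2:4]`

At the board we begin with the ring of five reacting atoms at the saddle point: C8, N9, O5, C6 and C4. Here is the reaction as drawn: `C=CC[N+:9](=[CH2:8])[O-:5].CCO[C:6](C)=[CH2:4]>>C=CC[N:9]1[CH2:8][CH2:4][C@@:6](C)(OCC)[O:5]1`. On the left, N9 carries a double bond to C8 and a single bond to O5, with a formal positive charge on N9 and a formal negative charge on O5. In the partner, C4 and C6 share a double bond, and C6 bears a methyl group and an ethoxy group. On the right, C8-C4 forms and O5-C6 forms, so a five-membered ring closes. C8-N9 drops to a single bond, and C4-C6 drops to a single bond. The step drawn here, read from left to right, is a 1,3-dipolar cycloaddition of a nitrone to an alkene. The saddle point is endo, with methyl as the reference group.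

We optimise the saddle point and the minima on both sides at B3LYP-D3(BJ)/def2-SVP, and every other level here is a single point on those geometries. How high is the barrier, what does the reaction energy come to, and how far do these numbers differ from level to level? For the energies, here the level is B3LYP-D3(BJ)/def2-SVP in the gas phase, energies are told in electronic energy and a barrier is measured from the separated molecules, save where something else is named.

The calculation finds a barrier of 7.6 kcal/mol above the separated molecules, in electronic energy at B3LYP-D3(BJ)/def2-SVP in the gas phase. Across the whole step we have a -35.4 kcal/mol reaction energy between the separate, relaxed molecules of the two sides, in electronic energy at B3LYP-D3(BJ)/def2-SVP in the gas phase.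

Staying with the same functional, we swap the basis set and write down a barrier of 7.2 kcal/mol above the separated molecules, in electronic energy at B3LYP-D3(BJ)/6-31G(d)//B3LYP-D3(BJ)/def2-SVP in the gas phase. Beside it goes a -37.6 kcal/mol reaction energy between the separate, relaxed molecules of the two sides, in electronic energy at B3LYP-D3(BJ)/6-31G(d)//B3LYP-D3(BJ)/def2-SVP in the gas phase. On the shift, from B3LYP-D3(BJ)/def2-SVP to B3LYP-D3(BJ)/6-31G(d)//B3LYP-D3(BJ)/def2-SVP the barrier, counted from the separated molecules, moves by 0.4 kcal/mol: the two values count as about the same; both barriers are in electronic energy in the gas phase.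

Now we keep the basis set of the optimisation and swap the functional, which brings a barrier of 7.0 kcal/mol above the separated molecules, in electronic energy at PBE0-D3(BJ)/def2-SVP//B3LYP-D3(BJ)/def2-SVP in the gas phase. The overall step here shows a -42.4 kcal/mol reaction energy between the separate, relaxed molecules of the two sides, in electronic energy at PBE0-D3(BJ)/def2-SVP//B3LYP-D3(BJ)/def2-SVP in the gas phase. Once again we note the shift: from B3LYP-D3(BJ)/def2-SVP to PBE0-D3(BJ)/def2-SVP//B3LYP-D3(BJ)/def2-SVP the barrier, counted from the separated molecules, moves by 0.6 kcal/mol: the two values count as about the same; both barriers are in electronic energy in the gas phase.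

Our next level differs in functional and in basis set, and it yields a barrier of 14.1 kcal/mol above the separated molecules, in electronic energy at M06-2X/def2-TZVP//B3LYP-D3(BJ)/def2-SVP in the gas phase. Under that we write a -36.9 kcal/mol reaction energy between the separate, relaxed molecules of the two sides, in electronic energy at M06-2X/def2-TZVP//B3LYP-D3(BJ)/def2-SVP in the gas phase. From B3LYP-D3(BJ)/def2-SVP to M06-2X/def2-TZVP//B3LYP-D3(BJ)/def2-SVP the barrier, counted from the separated molecules, rises by 6.5 kcal/mol; both barriers are in electronic energy in the gas phase.

Another functional joins the board with a barrier of 12.9 kcal/mol above the separated molecules, in electronic energy at ωB97X-D/6-311+G(d,p)//B3LYP-D3(BJ)/def2-SVP in the gas phase. Its partner number is a -37.1 kcal/mol reaction energy between the separate, relaxed molecules of the two sides, in electronic energy at ωB97X-D/6-311+G(d,p)//B3LYP-D3(BJ)/def2-SVP in the gas phase. From B3LYP-D3(BJ)/def2-SVP to ωB97X-D/6-311+G(d,p)//B3LYP-D3(BJ)/def2-SVP the barrier, counted from the separated molecules, rises by 5.3 kcal/mol; both barriers are in electronic energy in the gas phase.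

The final level keeps that functional and swaps the basis set, and we read a barrier of 14.9 kcal/mol above the separated molecules, in electronic energy at ωB97X-D/def2-TZVP//B3LYP-D3(BJ)/def2-SVP in the gas phase. For the whole step it has a -35.1 kcal/mol reaction energy between the separate, relaxed molecules of the two sides, in electronic energy at ωB97X-D/def2-TZVP//B3LYP-D3(BJ)/def2-SVP in the gas phase. From B3LYP-D3(BJ)/def2-SVP to ωB97X-D/def2-TZVP//B3LYP-D3(BJ)/def2-SVP the barrier, counted from the separated molecules, rises by 7.3 kcal/mol; both barriers are in electronic energy in the gas phase.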